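`O/N=[CH:2]/[C-:3]=[NH2+:5]`

Let us start with the bonds. One bond has to be made, C3-H2, and one has to be broken, C2-H2. That is the whole list of what forms and breaks, and you can read it straight off the structures. The reactant is `O/N=[CH:2]/[C-:3]=[NH2+:5]`, the product is `ON=[C:2]=[CH:3][NH2:5]`.

Look at where H2 sits. In the reactant it is bonded to C2, the carbon that carries the oxime nitrogen. Next door is C3, drawn with a negative formal charge and a double bond to N5, which carries the positive one. In the product the former H2 sits on C3, the formal charges are gone, and N5 is drawn as a plain amino group. What does that mean for the backbone? N5-C3 drops to a single bond, and C3-C2 rises to a double bond.

How does a hydrogen get from one carbon to its direct neighbour? C2, C3 and H2 are the reacting atoms, and at the transition state they form a ring of three atoms.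

Now you have the questions. Where along the path does the transition state lie? How long are the two bonds to H2 there? And how high is the barrier?

Two conventions, then we walk. On the bonding side, the bond orders are of Wiberg's kind, in the IAO basis and the charges are IAO charges. On the energy side, barriers are counted from the minimum at the reactant end of the path; unless something else is named they are given in electronic energy, in the gas phase, at B3LYP-D3(BJ)/def2-SVP.

Begin at the reactant end and keep your eye on H2 and its two carbons. 4% into the stretch of the path in which the bonds change, the electronic energy at B3LYP-D3(BJ)/def2-SVP in the gas phase stands at 16.3 kcal/mol above the minimum at the reactant end of the path; C3-H2 is 1.86 Å long (bond order 0.06), C2-H2 is 1.13 Å long (0.82).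

What do you look at next? The same two distances, now at the top of the profile. 53% into that stretch the energy stands at 35.1 kcal/mol; C3-H2 is 1.36 Å long (bond order 0.43), C2-H2 is 1.34 Å long (0.42).

Is that point the transition state itself? Yes: the transition state comes at 53% of the stretch of the path in which the bonds change. And how is its position to be called? Here judged by how far the bond changes have come, the transition state is central.

You may also ask where each bond to H2 passes its own midpoint. For the new bond, C3-H2 is half changed at 57% of the stretch of the path in which the bonds change. For the old one, C2-H2 is half changed at 51% of that stretch.

Does the path show separate episodes of bond change? In the calculation, along the path the bonds change in one stage.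

That leaves the height. For the shift of H2 the path itself has a barrier of 35.1 kcal/mol in electronic energy above the minimum at the reactant end of the path at B3LYP-D3(BJ)/def2-SVP in the gas phase. On the same geometries, the second level of theory yields a barrier of 37.5 kcal/mol in electronic energy above the minimum at the reactant end of the path at ωB97M-V/def2-TZVP//B3LYP-D3(BJ)/def2-SVP in the gas phase.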